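Which bonds have to be made and broken in `C[N-:7][N+:4]#[C:1]C(F)(F)F.COC(=O)[C:5]#[N:2]>>COC(=O)[c:5]1[n:7](C)[n:4][c:1](C(F)(F)F)[n:2]1`?

The step drawn here, read from left to right, is a 1,3-dipolar cycloaddition of a nitrile imine to a nitrile.

Two bonds have to be made, C1-N2 and N7-C5, and no pair of atoms joined in the reactants comes apart. Take the partners one at a time. In the nitrile imine `C[N-:7][N+:4]#[C:1]C(F)(F)F`, a chain runs from N7 through N4 to C1. N7 carries a methyl group and the formal negative charge, N4 carries the formal positive charge, and C1 carries a trifluoromethyl group and is triple-bonded to N4. In the nitrile `COC(=O)[C:5]#[N:2]`, C5 is triple-bonded to N2 and carries a methyl ester group through its carbonyl carbon. The product `COC(=O)[c:5]1[n:2][c:1](C(F)(F)F)[n:4][n:7]1C` has a new ring of five atoms, a triazole, and the formal charges on N4 and N7 are gone. The former triple bonds C1-N4 and N2-C5 are now ring bonds. C5 bears the ester group, C1 the trifluoromethyl group and N7 the methyl group, while N2 and N4 bear no substituent.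

Gas phase, electronic energies, barriers from the separated molecules; the geometries come from B3LYP-D3(BJ)/def2-SVP. This step's barrier reads 7.9 kcal/mol at B3LYP/def2-SVP and 2.2 kcal/mol at B3LYP-D3(BJ)/def2-SVP, a move by -5.7 kcal/mol. In its class, 39 steps computed alike, the same change comes to -5.7 kcal/mol in the median and to between -6.8 kcal/mol and -4.6 kcal/mol in eight of ten: this step lies inside that span. Take the barrier at B3LYP/def2-SVP of a next step computed alike and add the median of its class; the barrier at B3LYP-D3(BJ)/def2-SVP should lie within 1.1 kcal/mol of that: it held in eight of ten or more of these steps. With nothing added this step's barriers at B3LYP/def2-SVP and at B3LYP-D3(BJ)/def2-SVP lie 5.7 kcal/mol apart; once the median is added the distance is 0.0 kcal/mol (the sum: 2.2 kcal/mol): within the allowance. This step is itself among the 39 steps counted.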